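Look first at what sits around the reacting atoms in `c1(N(C(=O)c2ncc(Cl)cc2)C[CH:7]=[CH2:3])ccc2Oc3c([C@@]4(N=C(N)OC4)c2[c:5]1)cc(C1CCOCC1)nc3>>c1(ccc(C(N2C[C@@H:7]([c:5]3c4c(ccc23)Oc2cnc(cc2[C@]24N=C(N)OC2)C2CCOCC2)[CH2:3])=O)nc1)Cl`. C5 is the ring carbon that carries the radical. One of its neighbours bears the amide nitrogen, and the other neighbour bears the spiro centre. That nitrogen holds a carbonyl group with a chloropyridine ring, and it also holds the allyl group, with C7 as the internal alkene carbon and C3 as the terminal one. Which bonds change? C7-C5 forms, and C3-C7 turns into a single bond, which puts the unpaired electron on C3. As drawn, the step is a five-membered ring closure by an aryl radical onto an allyl group.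

What should you expect from these structures? The forecaster reasoned that aryl radicals rank among the most reactive carbon radicals. It reasoned that the step would trade a pi bond for a much stronger sigma bond. The forecaster argued that freezing the rotations of the tether would add to the free energy barrier. It also expected the spiro centre beside the radical carbon to add to that barrier. The forecaster expected an early transition state, and it reasoned that the forming bond would stay long.

So how long is that bond at the transition state? The saddle point shows C7-C5 of length 2.32 Å in the transition state, along with a C3-C7 distance of 1.34 Å at the transition state. The guess of 2.30 Å for C7-C5 is 0.02 Å shorter than the calculated value. For comparison, the reactant has C3-C7 of length 1.32 Å in the path's first minimum. The product has a C7-C5 separation of 1.53 Å at the path's product end and C3-C7 at 1.49 Å at the product end.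

How high is the climb? The measure is gas-phase free energy (298 K and 1 atm, Grimme's treatment of low modes), from the starting minimum. OrbMol v2 (a neural network potential) supplied both energies and geometries. The ring closure has a barrier of 4.1 kcal/mol. The blind forecast of 7.0 kcal/mol for the barrier lies 2.9 kcal/mol over the calculated value. And where does the step finish? You arrive at a reaction energy of -31.8 kcal/mol between the minima at either end. The barrier is that of one starting conformer. The potential approximates ωB97M-V/def2-TZVPD.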